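`[C:4](C)(C)([C:6](=[O:2])[N:1]([CH2:5][C:7](=O)O)[CH2:3][C@@H]1CS[C@@H](c2ccccc2)N1C(=O)c1ccccc1)C`

We start at the phenyl ring on the sulfur-bearing ring, pass the benzoyl group on that ring's nitrogen, and leave through C3 to reach N1. N1 also carries C5, which leads to the acid at C7, and C6, which holds O2 and the tert-butyl group through C4. The step is a turn around the carbon-nitrogen bond of a tertiary amide. We write the forecast from the drawing alone, and only then turn to the calculation. The neural network potential OrbMol v2 gave structures and energies.

The forecaster looked first at the tert-butyl group on C6 and judged that it dominated the motion, pressing one nitrogen substituent against itself in either planar form. That left the molecule strained and somewhat twisted before the turn, with weakened donation from the nitrogen lone pair, while the saddle point lost the remaining conjugation but shed much of the crowding, which argued for a barrier well below that of an unhindered tertiary amide. The acid on C5 pulled the other way: lying on the O2 side, it could donate a hydrogen bond to O2 that had to break or be replaced during rotation, and this pushed the estimate back upward. After the turn the branched arm on C3 moved away from the tert-butyl group, a steric gain, but the acid lost O2 and could only partly compensate by reaching the benzoyl carbonyl. These effects almost cancelled, and the forecaster leaned toward an end lying slightly higher, for the contact with the more basic amide oxygen was gone. At the transition state the forecaster pictured C6-N1 as essentially a single bond to a pyramidal nitrogen, clearly stretched from its starting length.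

Now we open the calculation. The measure is gas-phase electronic energy, from the first minimum. It finds a climb of 14.7 kcal/mol to the saddle point. The path began from a single starting conformer. The step ends 1.9 kcal/mol above its start, leaving a return barrier of 12.8 kcal/mol.

We turn to the geometry. The side of O2 is held by C5 before the turn and by C3 after the turn. At the saddle point C5 and C3 straddle the carbonyl plane and lean toward O2. At the transition state the torsion angle O2-C6-N1-C5 comes to 74°; it is about 0° before the turn and about 165° after the turn. At the transition state the torsion O2-C6-N1-C3 comes to -69°; it is about -170° before the turn and about -10° after the turn. C6-N1 runs from 1.37 Å through 1.44 Å at the transition state to 1.38 Å. At the saddle point the angle sum at N1 comes to about 350°; it is 359° before the turn and 360° after the turn. C6-O2 moves from 1.22 Å through 1.21 Å in the transition structure to 1.22 Å, and C6-C4 is 1.55 Å before the turn, 1.52 Å in the transition structure and 1.55 Å after the turn. C4-C6 turns as well on the way, and the group joined through C5-C7 turns as well. Just one of the two ways over the top was computed. All of these figures come from the same calculation. The potential approximates ωB97M-V in def2-TZVPD.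

We lay the forecast beside them. For the barrier the forecast came to 13.0 kcal/mol, 1.7 kcal/mol too low. For the end minus the start the guess was 1.5 kcal/mol, 0.4 kcal/mol too low. For the axis at the saddle point the guess stood at 1.45 Å, 0.01 Å too long.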